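In `[CH3:6][OH:9].c1coc([C:2](C2CC2)=[O:7])c1>>[CH2:6]=[O:9].c1coc([C@H:2](C2CC2)[OH:7])c1`, H6-C2 and H9-O7 are the two bonds to be made, and H6-C6 and O9-H9 are the two to be broken. The step drawn here, read from left to right, is an uncatalysed transfer of two hydrogens from an alcohol to a carbonyl group. Read from the structures, the alcohol `[CH3:6][OH:9]` parts with H6 from its carbon C6 and with H9 from its oxygen O9, and both hydrogens arrive at the carbonyl group of `[O:7]=[C:2](c1ccco1)C1CC1`, the former H6 on C2 and the former H9 on O7. That carbonyl group stands between a three-membered carbon ring and a five-membered ring holding one oxygen, and both rings pass into the product unchanged as drawn. On the drawn structures C6-O9 rises to a double bond, which gives `C=O`, and C2-O7 drops to a single bond, which gives the alcohol `O[C@H](c1ccco1)C1CC1`.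

A saddle point links these two ends, and any discussion of its height has to be precise about what is quoted. How high is it? From which starting point is that height counted, and how far apart do the starting points lie? What becomes of the number when the geometries stay fixed and the energy is evaluated by another method?

Energies are given in electronic energy at ωB97M-V/def2-TZVP//B3LYP-D3(BJ)/def2-SVP in the gas phase, unless something else is named, and a barrier is counted from the separated molecules. The calculation finds a barrier in electronic energy above the separated molecules at ωB97M-V/def2-TZVP//B3LYP-D3(BJ)/def2-SVP in the gas phase that comes to 35.0 kcal/mol.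

The two partners also form a complex at the reactant end of the path, a minimum that serves as a starting point of its own. The same saddle point carries a barrier in electronic energy above the complex of the two partners at ωB97M-V/def2-TZVP//B3LYP-D3(BJ)/def2-SVP in the gas phase that comes to 42.2 kcal/mol. The two zeros can also be compared directly: counted from the complex of the two partners the barrier in electronic energy at B3LYP-D3(BJ)/def2-SVP in the gas phase is 12.0 kcal/mol higher than counted from the separated molecules. Keep basis-set superposition in mind: with a double-zeta basis, partners that sit close use each other's basis functions, so the complex and the saddle point both come out a few kcal/mol too low relative to the separated molecules.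

The remaining question concerns the method of the energy evaluation. Side by side, the barrier in electronic energy above the separated molecules in the gas phase, always with the saddle point and the minima on both sides as optimised at B3LYP-D3(BJ)/def2-SVP, comes to 26.4 kcal/mol at B3LYP-D3(BJ)/def2-SVP, 31.9 kcal/mol at B3LYP-D3(BJ)/def2-TZVP, 34.0 kcal/mol at M06-2X/6-311+G(d,p), 24.3 kcal/mol at PBE0-D3(BJ)/def2-SVP and 35.0 kcal/mol at ωB97M-V/def2-TZVP. With the geometry's own level as reference, in electronic energy in the gas phase, the change from B3LYP-D3(BJ)/def2-SVP to B3LYP-D3(BJ)/def2-TZVP//B3LYP-D3(BJ)/def2-SVP raises the barrier, counted from the separated molecules, by 5.5 kcal/mol. On that same reference, in electronic energy in the gas phase, the change from B3LYP-D3(BJ)/def2-SVP to M06-2X/6-311+G(d,p)//B3LYP-D3(BJ)/def2-SVP raises the barrier, counted from the separated molecules, by 7.6 kcal/mol. The third comparison on it is that in electronic energy in the gas phase, the change from B3LYP-D3(BJ)/def2-SVP to PBE0-D3(BJ)/def2-SVP//B3LYP-D3(BJ)/def2-SVP lowers the barrier, counted from the separated molecules, by 2.1 kcal/mol.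

The step ends with a reaction energy in electronic energy between the minima at the two ends of the path at ωB97M-V/def2-TZVP//B3LYP-D3(BJ)/def2-SVP in the gas phase that comes to 13.6 kcal/mol. The path also has a reaction energy in electronic energy between the minima at the two ends of the path at B3LYP-D3(BJ)/def2-SVP in the gas phase that comes to 17.6 kcal/mol.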